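In `C[c:5]1[cH:7][cH:1]c(=O)o[cH:2]1.CO[C:3]#[C:8]C>>CO[C:3]1=[C:8](C)[C@H:1]2C(=O)O[C@@H:2]1[C:5](C)=[CH:7]2` the bonds to be made are C1-C8 and C2-C3, no bond is broken outright, and four others change their order. As drawn, from left to right, this step is a Diels-Alder reaction of a 2-pyrone with an alkyne.

The pyrone `C[c:5]1[cH:7][cH:1]c(=O)o[cH:2]1` is a six-membered ring of five carbons and one oxygen. Going round it from the carbonyl carbon, the ring runs through C1, C7, C5 and C2 to the ring oxygen, which closes back onto the carbonyl carbon, and an ester group is thus part of the ring. As drawn, C1-C7 and C5-C2 are the two carbon-carbon double bonds of the diene, and C7-C5 is the single bond between them. The diene ends are C1 and C2. Each carries one hydrogen, but their neighbours differ: C1 is bonded to the carbonyl carbon, and C2 to the ring oxygen. Of the inner atoms, C7 carries a hydrogen and C5 a methyl group, which places that methyl group on the atom next to C2.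

The alkyne `C[C:8]#[C:3]OC` has two different ends as well. C3 carries a methoxy group and C8 a methyl group, and neither end has a hydrogen. The pairing as drawn joins C1, the diene end on the carbonyl carbon, to C8, the alkyne end with the methyl group. It joins C2, the diene end on the ring oxygen, to C3, the alkyne end with the methoxy group.

In the product `CO[C:3]1=[C:8](C)[C@@H:1]2[CH:7]=[C:5](C)[C@H:2]1OC2=O`, C1-C8 and C2-C3 are new bonds. C1-C7 drops to a single bond, C5-C2 drops to a single bond, and C7-C5 rises to a double bond. C8-C3, the triple bond of the alkyne, drops to a double bond. C1 and C2 are now bridgeheads, each still with its hydrogen, and three bridges of two atoms each connect them. One bridge is C7-C5, with the methyl group on C5. One is C8-C3, with its methyl and methoxy groups. The third is the ester group, with its carbonyl carbon on C1 and its oxygen on C2.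

Counted from the complex of the two partners, the energies are electronic, at B3LYP-D3(BJ)/def2-SVP in the gas phase; how far a bond has come is measured by the share made of its change in Wiberg bond order from end to end of the path. The barrier comes to 24.6 kcal/mol, the reaction energy to -36.2 kcal/mol. At the saddle point C1-C8 measures 2.68 Å (bond order 0.19) and C2-C3 measures 1.96 Å (bond order 0.44). There the two forming bonds have come 32% of their way on the mean; in its class, 157 steps computed alike, the median is 33% and eight of ten lie between 31% and 35%: this step lies at the lower edge of that span, within a point of its end. Of these steps the half with a reaction energy of -31.9 kcal/mol or under has its saddle points at a median of 32%, the other half at 34%: in this class the bonds have come less far at the saddle points of the more downhill steps; this step is of the more downhill half. Three classes, computed alike and ordered by their median reaction energies, each with that median and, behind it, the median of how far the bonds have come at its saddle points: 156 steps of the kind a 1,3-dipolar cycloaddition of a nitrile imine to an alkyne: -108.0 kcal/mol, 15%; this step's own class, 157 steps: -31.9 kcal/mol, 33%; 35 steps of the kind a [2+2] cycloreversion of a cyclobutanone to a ketene and an alkene: +22.7 kcal/mol, 52%. Within 2 points of the median of this step's class: there lie eight of ten or more of its steps, and so much a next step of the class has to allow for; less far the more downhill that next step is.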